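I start with what is drawn and I name each group. One partner is the imine `[H]/[N:7]=[CH:1]/C`. C1 carries a methyl group and a hydrogen, and N7 carries a hydrogen. The other partner is `C=[CH:3][C:5](C)(O)[OH:4]`. Its C5 carries a methyl group, two hydroxyl groups and a vinyl group. C3 is the inner carbon of that vinyl group, the one bonded to C5. O4 is one of the two hydroxyl oxygens, and H4 is the hydrogen on it. The second hydroxyl group keeps its bonds throughout.

The whole change as drawn is `[H]/[N:7]=[CH:1]/C.C=[CH:3][C:5](C)(O)[OH:4]>>C[C:5](O)=[O:4].C=[CH:3][CH:1](C)[NH2:7]`.

Now I read the bonds off it, one at a time. C3-C1 forms. H4-N7 forms. C5-C3 breaks. O4-H4 breaks. C5-O4 rises to a double bond. C1-N7 drops to a single bond. I commit to that list.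

What does that do to the atoms? The vinyl group moves from C5 to C1. H4 moves from O4 to N7. C5 ends as the carbon of a carboxylic acid, with its methyl group, its second hydroxyl group and the new double bond to O4. C1 ends with a methyl group, a hydrogen, the vinyl group and an amino nitrogen. The transition state has a ring of six atoms: C1, C3, C5, O4, H4 and N7.

Next comes the forecaster's reading of these structures. In the forecaster's view the carbon-carbon reorganization would be the expensive part and the proton shift would be the cheap part. The forecaster reasoned that a vinyl carbon would be a poor leaving group and that the imine carbon would be only a weak electrophile. The forecaster judged that this cost would fix the height of the barrier. The forecaster argued that the heavy-atom bonds would have to reorganize before N7 became basic enough and O4 acidic enough to pass the proton. The path should then run in two stages: the carbon-carbon exchange, then the proton transfer. Within the proton transfer, O4-H4 should stretch before H4-N7 was meaningfully formed. The transition state should sit midway through the carbon-carbon exchange, central between the two ends.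

Now I turn to the calculation, and I fix the terms before I read a number. Unless something else is named, an energy here is an electronic energy at B3LYP-D3(BJ)/def2-SVP in the gas phase, and a barrier is counted from the complex of the two partners. Charges are IAO charges and bond orders are Wiberg bond orders in the IAO basis.

I go straight to the top of the climb. What do the two carbon-carbon bonds and the two bonds to H4 look like there? 50% into the stretch of the path in which the bonds change, the electronic energy at B3LYP-D3(BJ)/def2-SVP in the gas phase stands at 48.1 kcal/mol above the complex of the two partners; C3-C1 is 2.07 Å long (bond order 0.41), H4-N7 is 1.09 Å long (0.68), C5-C3 is 1.80 Å long (0.65), O4-H4 is 1.47 Å long (0.21).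

Where exactly is the saddle? The transition state lies at 51% of the stretch of the path in which the bonds change. The blind forecast that the transition state would be central holds: judged by how far the bond changes have come, the transition state is central.

How high is it? The climb comes out as a 48.1 kcal/mol barrier in electronic energy above the complex of the two partners at B3LYP-D3(BJ)/def2-SVP in the gas phase. Beside it stands a 55.8 kcal/mol barrier in electronic energy above the complex of the two partners at ωB97M-V/def2-TZVP//B3LYP-D3(BJ)/def2-SVP in the gas phase. On the height, the blind forecast of 33.0 kcal/mol for the barrier in electronic energy above the complex of the two partners at B3LYP-D3(BJ)/def2-SVP in the gas phase came out 15.1 kcal/mol too low.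

I read the same four bonds once more, on the far side of the saddle. There, 76% into the stretch of the path in which the bonds change, the electronic energy at B3LYP-D3(BJ)/def2-SVP in the gas phase stands at 32.3 kcal/mol above the complex of the two partners; C3-C1 is 1.82 Å long (bond order 0.77), H4-N7 is 1.02 Å long (0.82), C5-C3 is 2.07 Å long (0.26), O4-H4 is 1.67 Å long (0.09). The point at 76% of that stretch is not the path's end: its energy stands 53.3 kcal/mol above the minimum at the product end of the path. The calculation gives a reaction energy in electronic energy between the minima at the two ends of the path at B3LYP-D3(BJ)/def2-SVP in the gas phase that comes to -21.0 kcal/mol.

Do the bonds change together or one after the other? Along the path O4-H4 changes before C5-C3, and along the path C5-C3 lags behind H4-N7. For the two bonds to H4, O4-H4 reaches half of its change at 39% of the stretch of the path in which the bonds change, and H4-N7 reaches half of its change at 39% of that stretch. For the two carbon-carbon bonds, C3-C1 reaches half of its change at 56% of that stretch, and C5-C3 reaches half of its change at 60% of that stretch. The forecast that the carbon-carbon exchange would come before the proton transfer does not hold: the proton transfer leads. At the transition state, O4-H4 and H4-N7 are about equally far along. Concerning the sequence inside the proton transfer, the blind forecast that O4-H4 would change before H4-N7 along the path stays open: the calculation does not settle it. As for the shape of the whole path, the forecast that the path would run in two stages does not hold: along the path the bonds change in one stage.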